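`C[CH2:6]C[C:3]1=[C:7](N)[CH2:4]1`

Four bonds are exchanged in this step: C6-H6 breaks, C4-H4 breaks, H4-H6 forms, and C6-C3 forms. The whole change reads `C[CH2:6]C[C:3]1=[C:7](N)[CH2:4]1>>C[CH:6]1C[C:3]12[C:7](N)=[CH:4]2.[H][H]`. In the reactant `C[CH2:6]C[C:3]1=[C:7](N)[CH2:4]1` a three-membered ring is built from C4, C3 and C7. C3 and C7 share the ring's double bond, C7 carries the amino group, and C4 is the saturated ring carbon that holds H4. C3 also bears a propyl chain, and C6 is the chain carbon one methylene group away from C3; it holds H6 and the terminal methyl group. When the two hydrogen atoms leave as `[H][H]`, C6 is joined to C3, so a second three-membered ring closes on C3, which becomes a spiro centre in `C[CH:6]1C[C:3]12[CH:4]=[C:7]2N`. In the drawn structures the C7-C3 bond drops to a single bond and the C4-C7 bond rises to a double bond. At the saddle point the reacting atoms form a ring of five atoms.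

The saddle point and the minima on both sides of it were optimised at B3LYP-D3(BJ)/def2-SVP in the gas phase; every other level is a single point on those geometries. How high is the barrier at the level of the geometries, and by how much does the number move when the level is changed? The convention comes before the energies: unless something else is named, an energy here is an electronic energy at B3LYP-D3(BJ)/def2-SVP in the gas phase, and a barrier is counted from the minimum at the reactant end of the path. For the climb the calculation gives a barrier of 88.3 kcal/mol in electronic energy above the minimum at the reactant end of the path at B3LYP-D3(BJ)/def2-SVP in the gas phase. For the step as a whole it gives a 49.1 kcal/mol reaction energy in electronic energy between the minima at the two ends of the path at B3LYP-D3(BJ)/def2-SVP in the gas phase.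

What remains when the dispersion term is left out? The calculation then gives a barrier of 90.7 kcal/mol in electronic energy above the minimum at the reactant end of the path at B3LYP/def2-SVP//B3LYP-D3(BJ)/def2-SVP in the gas phase, along with a 48.7 kcal/mol reaction energy in electronic energy between the minima at the two ends of the path at B3LYP/def2-SVP//B3LYP-D3(BJ)/def2-SVP in the gas phase. According to the calculation, at B3LYP-D3(BJ)/def2-SVP, in electronic energy, the D3(BJ) dispersion term lowers the barrier, counted from the minimum at the reactant end of the path, by 2.4 kcal/mol.

What does the third level give? The calculation yields a barrier of 94.3 kcal/mol in electronic energy above the minimum at the reactant end of the path at M06-2X/def2-TZVP//B3LYP-D3(BJ)/def2-SVP in the gas phase. The accompanying value for the whole step is a 46.4 kcal/mol reaction energy in electronic energy between the minima at the two ends of the path at M06-2X/def2-TZVP//B3LYP-D3(BJ)/def2-SVP in the gas phase. According to the calculation, going from B3LYP-D3(BJ)/def2-SVP to M06-2X/def2-TZVP//B3LYP-D3(BJ)/def2-SVP, in electronic energy in the gas phase, raises the barrier, counted from the minimum at the reactant end of the path, by 6.0 kcal/mol.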